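`C[C:4](C)=[N:5]/[C:2](C)=[C:3](\C)N`

Start with the ring of four reacting atoms at the saddle point, C2, C3, C4 and N5, which you meet in this step: `C[C:4](C)=[N:5]/[C:2](C)=[C:3](\C)N>>C[C:4]1(C)[N:5]=[C:2](C)[C:3]1(C)N`. A class here gathers steps in which the same bonds change; in this step a carbon-carbon bond forms, a carbon-nitrogen single bond becomes a double bond, a carbon-carbon double bond becomes a single bond and a carbon-nitrogen double bond becomes a single bond; its fellow members are steps that start from one molecule, from a public data set, recomputed here. The class takes in which changing bonds share an atom and leaves out all else in a structure; in size the members go up to 10 non-hydrogen atoms.

What do you have on the reactant side? An open-chain molecule of nine non-hydrogen atoms, with a backbone you can read straight off the drawing: C4 is doubly bonded to N5, N5 is singly bonded to C2, and C2 is doubly bonded to C3. What sits on those four atoms? C4 carries two methyl groups. N5 carries only its two backbone bonds. C2 carries one methyl group, and C3 carries one methyl group and an amino group. Which atoms have to meet? C3 and C4, the two ends of that backbone. C3-C4 forms. C2-C3 drops to a single bond, C2-N5 rises to a double bond, and C4-N5 drops to a single bond. And what is new on the product side? A four-membered ring, with the one double bond of the molecule inside it, and C3 and C4 now bearing four single bonds each.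

One level throughout, B3LYP-D3(BJ)/def2-SVP, gas phase, geometries and harmonic frequencies included; in this class one molecule passes through the saddle point; each barrier is taken from the minimum at the reactant end of the path. The zero-point energy is the vibrational energy left at absolute zero; the saddle point's share less the starting point's is added to the electronic barrier. For this step the calculation gives 36.7 kcal/mol in electronic energy and 35.5 kcal/mol with zero-point energy: its correction is -1.2 kcal/mol. 190 of this class's steps give a median correction of -0.9 kcal/mol; their middle four fifths span -1.7 kcal/mol to -0.4 kcal/mol; the step told here lies inside that range. The rule to carry over: electronic barrier less 0.9 kcal/mol gives the barrier with zero-point energy, within 0.8 kcal/mol for at least four in five counted steps. Here: 36.7 kcal/mol less 0.9 kcal/mol leaves 35.8 kcal/mol, against 35.5 kcal/mol computed: 0.3 kcal/mol apart, inside the margin.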